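In `C[C:5](C)=[S+:8][O-:7]`, two methyl groups sit on C5, and C5 is drawn with a double bond to S8. S8 carries a formal positive charge and holds O7, which carries a formal negative charge. The reacting part of this partner is therefore a chain of three atoms, C5, S8 and O7, with a carbon at one terminus and an oxygen at the other. In `C[C:1]#[C:9]c1ccccn1`, C1 bears a methyl group and C9 bears a six-membered ring with one nitrogen atom, attached through the ring carbon next to nitrogen; C1-C9 is drawn as a triple bond. The reaction as drawn is `C[C:5](C)=[S+:8][O-:7].C[C:1]#[C:9]c1ccccn1>>C[C:5]1(C)[S:8][O:7][C:9](c2ccccn2)=[C:1]1C`.

Which terminus meets which carbon of the triple bond? The drawn product answers this: C5 is joined to C1, the carbon with the methyl group, and O7 is joined to C9, the carbon with the nitrogen-bearing ring. Two bonds form, C5-C1 and O7-C9, in the same step. S8 stays bonded to both C5 and O7, so the product holds a ring of five atoms: C5, S8, O7, C9 and C1. C5-S8 drops to a single bond, and C1-C9 drops to a double bond. The formal charges on S8 and O7 are gone, and the product as drawn has none on any atom. C5 keeps both its methyl groups, C1 its methyl group and C9 its nitrogen-bearing ring. The nitrogen-bearing ring takes part in no bond change, and no hydrogen moves. At the saddle point, C5, S8, O7, C9 and C1 are the reacting atoms, and they form a ring of five atoms.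

Each number in a solvent rests on single points at the gas-phase geometries, in electronic energy at B3LYP-D3(BJ)/def2-SVP, and is set against the gas phase; the barrier is counted from the complex of the two partners; up to 0.5 kcal/mol counts as about the same. For this step the calculation gives a barrier of 24.8 kcal/mol in the gas phase. Acetonitrile raises the barrier by 2.3 kcal/mol in the conductor-like model and raises it by 1.8 kcal/mol in SMD. Toluene raises the barrier by 1.3 kcal/mol in the conductor-like model and raises it by 1.0 kcal/mol in SMD. In the drawn product, C1 and C9 are the two ring carbons joined by the double bond, and C5 is the ring carbon with two methyl groups. In the conductor-like model the barrier comes out 1.0 kcal/mol higher in acetonitrile than in toluene. Charges are IAO charges. The labelled atoms are C5, S8 and O7 of `C[C:5](C)=[S+:8][O-:7]` and C1 and C9 of `C[C:1]#[C:9]c1ccccn1`: C5-C1 and O7-C9 form, C5-S8 drops to a single bond, and C1-C9 drops to a double bond. The labelled atoms bear 0.34 e less charge, whatever its sign, at the transition state than at the reactant end of the path. Of every 100 steps computed alike whose labelled atoms bear over 0.10 e less charge, signs aside, at the transition state, acetonitrile in the conductor-like model lowers the barrier in 31, leaves it about the same in 36 and raises it in 33: this step is one of the 33 with the higher barrier; in SMD acetonitrile raises this step's barrier. The def2-SVP basis is too small for the bonds of oxidised sulfur. On the same geometries the more reliable ωB97M-V/def2-TZVP gives this step a gas-phase barrier of 31.8 kcal/mol.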